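Bonds to make and break in `COCc1cc[c:6]([O:4][C:3](C)=[S:7])cc1>>COCc1cc[c:6]([S:7][C:3](C)=[O:4])cc1`: C6-S7 has to form, C6-O4 has to break. The step drawn here, read from left to right, is a 1,3 shift of an aryl group from oxygen to sulfur in O-aryl thiono compounds. The reactant, `COCc1cc[c:6]([O:4][C:3](C)=[S:7])cc1`, is a benzene ring with two groups para to each other: a methoxymethyl group on one ring carbon and the oxygen O4 on C6. Both ring neighbours of C6 carry only hydrogen. O4 is a bridge, with single bonds to C6 and to C3. C3 is the thiocarbonyl carbon: it carries a methyl group, the single bond to O4 and a double bond to S7. S7 is terminal, bonded to C3 alone, with no bond to the ring. O4 and S7 are both bonded to C3, and C3 is the one atom between them. In the product, `COCc1cc[c:6]([S:7][C:3](C)=[O:4])cc1`, S7 is the new bridge between C6 and C3. C3-S7 drops to a single bond, O4-C3 rises to a double bond, and O4 is terminal on what is now a carbonyl carbon. Gas phase, electronic energies, barriers from the reactant at its lowest located minimum; the geometries come from B3LYP-D3(BJ)/def2-SVP. From B3LYP/def2-SVP to B3LYP-D3(BJ)/def2-SVP this step's barrier goes from 42.6 kcal/mol to 42.2 kcal/mol: by -0.4 kcal/mol. The median move among 253 steps of its class computed alike is -0.2 kcal/mol; eight of ten are found in the span from -0.5 kcal/mol to +0.3 kcal/mol: this step lies inside that span. A small median move, -0.2 kcal/mol: the allowance is what to mind; the barrier at B3LYP-D3(BJ)/def2-SVP of a next step computed alike is estimated by its barrier at B3LYP/def2-SVP with the class's median added, give or take 0.5 kcal/mol: in the class itself that held for eight of ten or more of the steps. Left as it stands, this step's 42.6 kcal/mol at B3LYP/def2-SVP lies 0.4 kcal/mol from its barrier at B3LYP-D3(BJ)/def2-SVP; once the median is added the distance is 0.2 kcal/mol (the sum: 42.4 kcal/mol): within the allowance. The 253 steps counted include this step.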